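Begin with what sits around the reacting atoms in this drawing: `O=C1O[C@H](CCl)[C@@H]([OH:2])[C@H]1O.Cn1cc[n+:8]([C:6](C)=O)c1.CC(=O)[O-:9]>>C[C:6](=O)[O:2][C@@H]1[C@@H](CCl)OC(=O)[C@@H]1O.CC(=O)[OH:9].Cn1cc[n:8]c1`. The substrate is a five-membered ring holding an ester group, with a chloromethyl group and two hydroxyl groups on its ring carbons. O2 is the hydroxyl oxygen on the ring carbon between the carbon with the chloromethyl group and the carbon with the other hydroxyl group, and H2 is its hydrogen. In the acetyl methylimidazolium, C6 is the acetyl carbon, and it is bonded to N8, the ring nitrogen drawn with the positive charge. The acetate has O9, drawn with the negative charge.

Which bonds have to change? O2-C6 forms, H2-O9 forms, C6-N8 breaks and O2-H2 breaks. The drawing shows an acyl transfer from an acyl imidazolium ion to an alcohol, with a carboxylate taking the proton.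

What would you expect from these structures alone? The forecaster was shown the drawings, the bonds that change, the method and what was asked, but no number. The forecaster reasoned that a neutral leaving group would make the acyl imidazolium a very strong acylating agent. In the gas phase it expected a tightly bound ion pair on the reactant side. The forecaster expected charge neutralisation to make the step strongly downhill. The forecaster reasoned that the barrier would have to pay for partly disrupting that electrostatic contact and for reorganising the partners into a cyclic arrangement.

And the proton? The forecaster reasoned that an alcohol would be much less acidic than acetic acid. The forecaster thought that acetate would pull the proton strongly as O2 engaged C6. It expected the proton in flight at the saddle point, slightly past the midpoint and nearer O9 than O2.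

Now you need a scale for these bonds. For the bonds that break, the optimised structures show C6-N8 at 1.46 Å in the path's first minimum and O2-H2 measuring 1.00 Å at the start of the path. For the bonds that form, the calculation gives an O2-C6 separation of 1.37 Å at the product end of the path and H2-O9 measuring 0.98 Å at the path's end.

What does the saddle point look like? The optimised structure has lengths of 1.82 Å for O2-C6 and 1.05 Å for H2-O9 and 1.53 Å for C6-N8 and 1.44 Å for O2-H2 at the saddle point. On the acetate side, the forecast of 1.18 Å for H2-O9 lay 0.13 Å too long. The forecast of 1.25 Å for O2-H2 ended up 0.19 Å too short.

Wiberg bond orders come from GFN2-xTB. How far has each bond changed at the saddle point? For the proton, the structure has a bond order of 0.17 for O2-H2 at the transition state and a bond order of 0.66 for H2-O9. Around C6, the same structure has a bond order of 0.44 for O2-C6 and a bond order of 0.80 for C6-N8.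

How high does the barrier lie, then? The source of the coordinates and energies is OrbMol v2, a neural network potential. The potential stands in for ωB97M-V/def2-TZVPD. The electronic energies were corrected by a small network trained on similar steps at the potential's target DFT level. Gas-phase electronic energy is meant, counted from the minimum on the reactant side; at the reactant end the molecules lie together as one complex. For this step the computation returns a 12.5 kcal/mol barrier. The blind forecast of 14.0 kcal/mol for the barrier was 1.5 kcal/mol too high. The barrier counts from one arrangement and conformer of the partners, and a lower one is not ruled out.

And where does the step finish? You are left with a reaction energy of -7.3 kcal/mol between the minima at either end, with the products still together as one complex. Zero-point energy is missing from the electronic energies, and a hydrogen moves in this step. The drawing leaves out a hydrogen bond from a hydroxyl hydrogen that stays on its atom to an oxygen (two bonds from O9), present at all three points. The path ends with the imidazole off the carbon, and a shallow adduct in between cannot be ruled out at the reference level.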